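Start with what the drawing alone settles. The reactant is `O=[C:1](O[CH2:3][CH:4]=O)[OH:8]`. C1 is a carbonyl carbon that carries three oxygen atoms: one doubly bonded, the hydroxyl oxygen O8, and the bridging oxygen that leads on to C3. C3 is a methylene carbon, bonded on one side to that bridging oxygen and on the other side to C4. C4 is the aldehyde carbon, with its own carbonyl oxygen and one hydrogen.

The products are `O=[C:1]1O[CH2:3]1` and `O=[CH:4][OH:8]`. Reading across the arrow, four bonds are involved. C3-C1 forms, and with the bridging oxygen that gives a ring of three atoms in the lactone. C4-O8 forms, which hands the hydroxyl group to the aldehyde carbon. C3-C4 breaks and C1-O8 breaks. At the transition state the reacting atoms C1, C3, C4 and O8 make up a ring of four atoms.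

That is all the drawing tells. What has to be known beyond it? How do the four distances stand partway along the path? Where does the transition state lie? Do the four bonds change in one go, and which has come further at the top? How high is the barrier?

Two conventions come before any number. For what the measures of bonding mean, the charges are IAO charges and the bond orders are of Wiberg's kind, in the IAO basis. For the energies, what follows is electronic energy at B3LYP-D3(BJ)/def2-SVP in the gas phase wherever nothing else is named, with each barrier counted from the minimum at the reactant end of the path.

Now walk from the reactant end and look at the four-membered arrangement, taking the two bonds of the reactant against the two contacts that are to become bonds. 24% into the stretch of the path in which the bonds change, the electronic energy at B3LYP-D3(BJ)/def2-SVP in the gas phase stands at 64.5 kcal/mol above the minimum at the reactant end of the path; C3-C1 is 2.00 Å long (bond order 0.08), C4-O8 is 1.93 Å long (0.21), C3-C4 is 1.91 Å long (0.73), C1-O8 is 1.43 Å long (0.89).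

Is there a resting place anywhere on the way? According to the calculation, the path has a single stage. Where, then, is its top? The computed path shows that the transition state lies at 55% of the stretch of the path in which the bonds change, and judged by how far the bond changes have come, the transition state is central.

What is the state of the four bonds at that top? Among three of them, C3-C1, C4-O8 and C1-O8 are about equally far along at the transition state. For the remaining one there is a single comparison that can be made: at the transition state, C3-C4 is further along than C4-O8.

Beyond the top, the thing to check is whether the fragment that holds C4 has let go of C3, and what remains between C1 and O8. 75% into the stretch of the path in which the bonds change, the electronic energy at B3LYP-D3(BJ)/def2-SVP in the gas phase stands at 81.4 kcal/mol above the minimum at the reactant end of the path; C3-C1 is 1.56 Å long (bond order 0.78), C4-O8 is 1.49 Å long (0.82), C3-C4 is 2.34 Å long (0.08), C1-O8 is 1.85 Å long (0.27).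

The remaining question is the height. The path's own summit corresponds to a 95.6 kcal/mol barrier in electronic energy above the minimum at the reactant end of the path at B3LYP-D3(BJ)/def2-SVP in the gas phase. Does a second functional on the same geometries tell something else? A single-point evaluation returns a 95.4 kcal/mol barrier in electronic energy above the minimum at the reactant end of the path at ωB97M-V/def2-TZVP//B3LYP-D3(BJ)/def2-SVP in the gas phase.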